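`[CH:2]#[N+:8][NH-:7].CC(C)(C)[CH:1]=[CH2:4]`

Notes for later. Straight off the drawing: a tert-butyl group sits on C1 of the alkene, and C4 beside it is a bare methylene end. On the other molecule, C2 and N7 each carry one hydrogen, and N8 stands between them. The step as drawn: `[CH:2]#[N+:8][NH-:7].CC(C)(C)[CH:1]=[CH2:4]>>CC(C)(C)[C@@H:1]1[NH:7][N:8]=[CH:2][CH2:4]1`. The step drawn here, read from left to right, is a 1,3-dipolar cycloaddition of a nitrile imine to an alkene. The nitrile imine is a chain of C2, N8 and N7, with a formal plus on N8 and a formal minus on N7; the product shows neither charge. Two bonds form: C2-C4 and N7-C1. C4-C1 drops to a single bond, and C2-N8, triple in the nitrile imine, is a double bond in the product. The product is a five-membered ring of C1, N7, N8, C2 and C4, and C1 is a stereocentre in it, drawn as one enantiomer. Barriers are told in electronic energy, at B3LYP-D3(BJ)/def2-SVP; barriers are heights above the separated molecules; a solvent model enters by single points alone, on the geometries optimised in the gas phase. This step has a barrier of 4.2 kcal/mol in the gas phase and one of 5.9 kcal/mol in a conductor-like polarizable continuum model of toluene; the shift with the change of medium is +1.7 kcal/mol. In the class as counted, 217 steps, the shifts centre on a median of +1.2 kcal/mol, with eight of ten inside +0.8 kcal/mol to +1.7 kcal/mol; this step is one of the counted; it lies at the upper edge of that span. Where a further step of this class comes in, to get the barrier in the conductor-like model of toluene, add 1.2 kcal/mol to the one in the gas phase, the margin being 0.5 kcal/mol (so far does the span reach from its median); the margin is on the shift alone, not on how true the continuum model is. This step's barrier by the rule is 4.2 kcal/mol plus 1.2 kcal/mol, which is 5.4 kcal/mol; the calculation in the conductor-like model of toluene gives 5.9 kcal/mol, so that 0.5 kcal/mol lies between the two, inside the margin; had nothing been added, 1.7 kcal/mol would lie between the two.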